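How far is the barrier of a step like this corrected from one kind of energy to the other, and what margin do I keep on a further step of its class?

The step as drawn is `[H]/N=[C:3]1\[CH:5]=N[CH:4]=[C:7]1O>>N=[C:3]=[C:7](O)[CH:4]1N=[CH:5]1`. In the reactant an imine group sits on C3, a hydroxyl group sits on C7, and the ring nitrogen is bonded to both C4 and C5. What changes in this step is this: a carbon-carbon bond forms, a carbon-carbon bond breaks, a carbon-carbon single bond becomes a double bond and a carbon-carbon double bond becomes a single bond; the class of this step holds steps that start from one molecule, taken from two public data sets and computed anew, that share one pattern of such changes with it. Membership goes by the changing bonds and by which of them share an atom, not by what else the molecule bears; the largest member has 10 non-hydrogen atoms.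

Let us take the reactant as a whole. It is a five-membered ring made of C3, C5, the ring nitrogen, C4 and C7, and its imine group lies outside that ring, with a hydrogen on the imine nitrogen. C3 is joined by single bonds to C5 and C7. C5 bears a hydrogen and a double bond to the ring nitrogen. C4 bears a hydrogen, a single bond to that same nitrogen and a double bond to C7.

Now the changes. C4-C5 forms and C3-C5 breaks. C7-C3 rises to a double bond, and C7-C4 drops to a single bond. At the saddle point C3, C5, C4 and C7 form a ring of four atoms.

The product has a new three-membered ring of C4, C5 and the nitrogen. C3 now bears two double bonds, one to the imine nitrogen and one to C7, and C7 bears the hydroxyl group and a single bond to C4.

B3LYP-D3(BJ)/def2-SVP for energies, geometries and harmonic frequencies alike, an ideal gas at 298.15 K and 1 atm; in this class one molecule passes through the saddle point, and barriers count from the minimum at the reactant end of the path. From electronic to Gibbs free energy a barrier adds three changes: zero-point energy, thermal enthalpy, and entropy times minus the temperature. This step's barrier is 83.9 kcal/mol in electronic energy and 80.0 kcal/mol in free energy: a correction of -3.9 kcal/mol. Taken alone the entropy term amounts to -0.6 kcal/mol; with one molecule, translation is kept and rotation nearly so, and what changes is vibration. -2.1 kcal/mol is the median correction over 812 of the class's steps, and -3.8 kcal/mol to -0.1 kcal/mol holds four in five of them; the step told here lies under that range. An estimate for a further step of the class: its electronic barrier with 2.1 kcal/mol taken off, give or take 2.0 kcal/mol; at least four counted steps in five bear that out. Applied here the rule yields 81.8 kcal/mol, the calculation 80.0 kcal/mol; that leaves 1.8 kcal/mol, which is inside the margin; the margin is the greater distance from the median to an end of the range, so a step past the end nearer the median may still fall inside it.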